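`C[CH:7]=[N+:1]=[N-:2].c1cc([C:4]#[CH:9])ccn1>>C[C@@H:7]1[N:1]=[N:2][C:4](c2ccncc2)=[CH:9]1`

`C[CH:7]=[N+:1]=[N-:2].c1coc([C:4]#[CH:9])n1>>C[C@H:7]1[N:1]=[N:2][C:4](c2ncco2)=[CH:9]1`

One class holds both reactions shown: taken from left to right as drawn, either one is a 1,3-dipolar cycloaddition of a diazo compound to an alkyne.

Both the 4-pyridyl member and the oxazol-2-yl member have one and the same diazo compound on the left-hand side, its chain running from C7, the carbon bearing the methyl group, through N1 to N2. Beside it stands a terminal alkyne, with C9 as the end carbon and C4 as the alkyne carbon bearing a ring substituent. The right-hand side of each reaction is a single molecule containing a five-membered ring, which runs C7, N1, N2, C4, C9 and back to C7. Two bonds are new on this side: C7-C9 and N2-C4. C7-N1 drops to a single bond, and C9-C4 drops to a double bond. The formal charges on N1 and N2 are gone, and no link between two atoms is lost. The one group changed is the ring on C4. In the 4-pyridyl member it is a pyridine ring, joined through the carbon opposite the ring nitrogen; in the oxazol-2-yl member it is an oxazole ring, joined through the carbon between the ring oxygen and the ring nitrogen. On both sides of each reaction, this group sits directly on C4, an atom whose bonds change.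

One definition serves both members: right-hand side less left-hand side, taken between the separate, relaxed molecules of the two sides; reactants and products keep the structures optimised at B3LYP-D3(BJ)/def2-SVP, where their harmonic frequencies are computed as well; reaction energies are ranked with their signs, the more negative being the lower, and not ranked at 1.0 kcal/mol or less apart; the reaction energies compared come from the single level B3LYP-D3(BJ)/def2-SVP, for the gas phase; zero-point correction means adding, for each molecule, the energy that its harmonic vibrations keep at absolute zero. In electronic energy the 4-pyridyl member shows a reaction energy of -57.5 kcal/mol, the oxazol-2-yl member one of -58.5 kcal/mol: too close to call, the difference being 1.0 kcal/mol. The 4-pyridyl member's reaction energy in the zero-point-corrected energy amounts to -52.5 kcal/mol, the oxazol-2-yl member's to -53.6 kcal/mol: a difference of 1.1 kcal/mol, and the oxazol-2-yl member lies lower. The difference, the oxazol-2-yl member's reaction energy less the 4-pyridyl member's, is what a formal exchange would cost or give: the oxazol-2-yl member's reaction forwards together with the 4-pyridyl member's backwards. As the kind of energy changes, the 4-pyridyl member's reaction energy shifts by +5.0 kcal/mol, the oxazol-2-yl member's by +4.9 kcal/mol; that takes the difference from -1.0 kcal/mol to -1.1 kcal/mol: a change of 0.1 kcal/mol. Within the class (329 counted pairs from 315 reactions), one reaction energy shifts by 4.7 kcal/mol and a pair's difference by 0.2 kcal/mol (median sizes); in eight pairs out of ten the difference changes by 0.5 kcal/mol at most; a lower member is named in electronic energy in 261 pairs; in the zero-point-corrected energy that member stays lower in 257, gives way in none, and the call is too close in 4; this pair is one of the pairs counted for the class. If a further pair from the class is to be judged, take the difference in the zero-point-corrected energy to be its value in electronic energy: within 0.5 kcal/mol of that value eight times out of ten; of the 261 ranked pairs the ranking survives in 257; for a single reaction energy the median shift is 4.7 kcal/mol: at least twice a difference's 0.2 kcal/mol; whether the harmonic treatment is right in itself, these counts do not say. Held against that rule, this pair's difference changes by 0.1 kcal/mol, within the rule's 0.5 kcal/mol; and a ranking is possible in the zero-point-corrected energy (the oxazol-2-yl member lower) but not in electronic energy.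

How often such an estimate holds was counted on some computed cases of the class; for further cases it may hold less often.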